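`[H]/[N:8]=[N+:7](/[C:1](N)=O)[CH2-:2]`

Start with what sits around the reacting atoms, and you will see a nitrogen, N7, with a formal positive charge. It is bonded to three neighbours: an amide carbon, C1, which also bears the carbonyl oxygen and an amino group; a methylene end, C2, with two hydrogens and a formal negative charge; and N8, joined to N7 by a double bond and bearing one hydrogen. Here is the step as drawn: `[H]/[N:8]=[N+:7](/[C:1](N)=O)[CH2-:2]>>[H]/[N:8]=[N:7]\[CH2:2][C:1](N)=O`. In this step a carbon-carbon bond forms and a carbon-nitrogen bond breaks; the steps of its class, steps that start from one molecule, taken from a public data set and computed anew, all share this pattern of bonds between the same elements. Membership goes by the changing bonds and by which of them share an atom, not by what else the molecule bears; the largest member has 10 non-hydrogen atoms. Which bonds must change between these atoms? C1-N7 breaks and C2-C1 forms, so the amide carbon exchanges its nitrogen partner for the neighbouring carbon. Where do the three atoms involved meet? At the saddle point, C1, C2 and N7 form a three-membered ring, and N8 lies outside it. What is new in the product, `[H]/[N:8]=[N:7]\[CH2:2][C:1](N)=O`? The new C2-C1 bond leaves C2 as a methylene group between N7 and the amide carbon, N7 now bears only C2 and N8, and the two formal charges are gone. Electronic energies in the gas phase, barriers from the minimum at the reactant end of the path; both levels on geometries from B3LYP-D3(BJ)/def2-SVP. The barrier of this step: 37.2 kcal/mol at B3LYP/def2-SVP; 37.4 kcal/mol at B3LYP-D3(BJ)/def2-SVP; the move, +0.2 kcal/mol. That move has a median of +0.3 kcal/mol in its class (155 steps computed alike) and runs from -0.3 kcal/mol to +0.8 kcal/mol in eight of ten: this step lies inside that span. A small median move, +0.3 kcal/mol: the allowance is what to mind; what carries over to a next step computed alike is the barrier at B3LYP/def2-SVP plus the class's median, with an allowance of 0.6 kcal/mol, as an estimate of the barrier at B3LYP-D3(BJ)/def2-SVP: of the steps counted, eight of ten or more bear that out. This step's own barriers, 37.2 kcal/mol at B3LYP/def2-SVP and 37.4 kcal/mol at B3LYP-D3(BJ)/def2-SVP, differ by 0.2 kcal/mol; adding the median gives 37.5 kcal/mol and leaves 0.1 kcal/mol: within the allowance. This step belongs to the 155 steps counted.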